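Notes to self on this fork. Both paths start from the same two molecules, `Fc1ccccc1[C:1]#[N+:9][O-:6]` and `FC(F)(F)[C:4]#[CH:3]`, and they differ in one thing only: which alkyne carbon goes to which end of the other molecule. The fluorophenyl ring is attached to C1, C1 is triply bonded to N9, N9 carries a formal plus charge, and O6, bonded to N9, carries a formal minus charge. In the alkyne, the trifluoromethyl group stands on C4, C3 carries the hydrogen, and C4 and C3 are triply bonded.

Two bonds form on each path, one at C1 and one at O6, and a five-membered ring closes that contains C1, N9, O6, C3 and C4. The path named substituted carbon at carbon pairs C1 with C4 and O6 with C3: `Fc1ccccc1[C:1]#[N+:9][O-:6].FC(F)(F)[C:4]#[CH:3]>>Fc1ccccc1-[c:1]1[n:9][o:6][cH:3][c:4]1C(F)(F)F`. C1-C4 forms, O6-C3 forms, and the product is `Fc1ccccc1-[c:1]1[n:9][o:6][cH:3][c:4]1C(F)(F)F`, with the trifluoromethyl group on the ring carbon bonded to C1. The path named substituted carbon at oxygen swaps the partners: `Fc1ccccc1[C:1]#[N+:9][O-:6].FC(F)(F)[C:4]#[CH:3]>>Fc1ccccc1-[c:1]1[n:9][o:6][c:4](C(F)(F)F)[cH:3]1`. C1-C3 forms, O6-C4 forms, and the product is `Fc1ccccc1-[c:1]1[cH:3][c:4](C(F)(F)F)[o:6][n:9]1`, with the trifluoromethyl group on the ring carbon bonded to O6.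

Open questions. How long are the new bonds at each transition state, and how far has each come? How high is each barrier from the common zero? Which path has the smaller barrier, and by how much?

For the progress of the bonds, one convention: bond orders are Wiberg bond orders in the IAO basis, at B3LYP-D3(BJ)/def2-SVP. Start with the substituted carbon at carbon path, where the reacting atoms form a ring of five atoms at the transition state. The optimised structure has 2.28 Å for C1-C4 and 2.21 Å for O6-C3 at the transition state of the substituted carbon at carbon path. C1-C4 has made 19% of its change in bond order, and O6-C3 has made 19% of its change in bond order.

Now the same questions for the substituted carbon at oxygen path, again with a ring of five reacting atoms. Here the new bond at C1 is C1-C3, and the new bond at O6 is O6-C4. The optimised structure has 2.24 Å for C1-C3 and 2.29 Å for O6-C4 at the transition state of the substituted carbon at oxygen path. C1-C3 has made 22% of its change in bond order, and O6-C4 has made 17% of its change in bond order.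

Next, the heights. Unless something else is named, barriers are counted from the separated molecules and given in electronic energy, in the gas phase, at ωB97M-V/def2-TZVP//B3LYP-D3(BJ)/def2-SVP. In the calculation, from the substituted carbon at carbon path to the substituted carbon at oxygen path the barrier in electronic energy above the separated molecules at ωB97M-V/def2-TZVP//B3LYP-D3(BJ)/def2-SVP in the gas phase goes up by 2.2 kcal/mol, from 10.5 kcal/mol to 12.7 kcal/mol. On the fork itself, the substituted carbon at carbon path is favoured over the substituted carbon at oxygen path, of the paths computed.

What sets the two transition states apart? Where do they stand along their paths? The transition state is early in both paths. Back on the substituted carbon at carbon path, how do the two new bonds compare in progress? O6-C3 and C1-C4 are about equally far along at the transition state of the substituted carbon at carbon path.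

Do the two products differ in reaction energy? The reaction energy in electronic energy between the separate, relaxed molecules of the two sides at ωB97M-V/def2-TZVP//B3LYP-D3(BJ)/def2-SVP in the gas phase on the substituted carbon at carbon path, -88.2 kcal/mol, and that on the substituted carbon at oxygen path, -87.3 kcal/mol, are about the same.

A second pair of barriers comes from the method used for the optimised structures, and there the barrier in electronic energy above the separated molecules at B3LYP-D3(BJ)/def2-SVP in the gas phase on the substituted carbon at oxygen path, 8.3 kcal/mol, is higher than that on the substituted carbon at carbon path, 6.7 kcal/mol.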